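`Cl[C:8]#[CH:3].Cl[B:1](Cl)[Cl:4]`

The bonds at stake, C8-B1, C3-Cl4 and B1-Cl4, are those of the reaction `Cl[C:8]#[CH:3].Cl[B:1](Cl)[Cl:4]>>Cl/[C:8](=[CH:3]/[Cl:4])[B:1](Cl)Cl`. On the left stand two molecules, chloroethyne and boron trichloride. In the alkyne, C8 and C3 are joined by a triple bond; C8 carries a chlorine atom and C3 a hydrogen atom. The boron atom B1 carries three chlorine atoms, and Cl4 is one of them. On the right stands one molecule, an alkene with a dichloroboryl group, and it holds every atom of both partners. The step drawn here, read from left to right, is a haloboration of an alkyne, boron and the halogen adding to one side over four centres.

Two bonds form and one breaks. C8-B1 is the new bond from boron to the alkyne carbon that bears chlorine. C3-Cl4 is the new bond from the alkyne carbon that bears hydrogen to the chlorine atom coming from boron. B1-Cl4 breaks, and that chlorine atom passes from boron to C3. C8-C3 drops from a triple to a double bond. In the product, C8 is bonded to its original chlorine atom, to B1 and to C3, and C3 is bonded to its hydrogen atom, to Cl4 and to C8. Each carbon atom of the alkene therefore bears one chlorine atom, and C8 bears the boron group as well. B1 keeps two of its three chlorine atoms and has three neighbours on both sides of the reaction, with C8 in the place of Cl4. Each alkyne carbon goes from two neighbours to three. The double bond is drawn with a fixed geometry: B1 and Cl4 stand on one side of it, and the chlorine atom on C8 and the hydrogen atom on C3 stand on the other. All the species are drawn as neutral molecules, with formal charges on none of their atoms. The four atoms at the centre of the change are C8, C3, B1 and Cl4.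

A bond's progress is the share made of its change in Wiberg bond order from end to end of the path; the energies, electronic, in the gas phase, at B3LYP-D3(BJ)/def2-SVP, count from the complex of the two partners. The barrier comes to 23.6 kcal/mol, the reaction energy to -20.3 kcal/mol. The saddle point has C8-B1 at 1.75 Å (bond order 0.58), C3-Cl4 at 2.51 Å (bond order 0.20) and B1-Cl4 at 1.91 Å (bond order 0.84). On the mean the three forming and breaking bonds have come 36% of their way at the saddle point; the 35 steps of its class computed alike show a median of 41%, eight of ten between 36% and 46%: this step lies at the lower edge of that span, within a point of its end. Cut in two at their median reaction energy, -12.2 kcal/mol, these steps part so: the more downhill half has its saddle points at a median of 40%, the other half at 43%: in this class the bonds have come less far at the saddle points of the more downhill steps; this step is of the more downhill half. Its class beside two others computed alike, in the order of their median reaction energies; each gives that median and the median of how far the bonds have come at the saddle points: a 1,3-dipolar cycloaddition of a nitrile oxide to a thiocarbonyl group, 72 steps: -35.0 kcal/mol, 23%; this step's class, 35 steps: -12.2 kcal/mol, 41%; a four-electron ring opening of a 1-azetine, 354 steps: -6.3 kcal/mol, 47%. Eight of ten or more of the steps of this step's class keep within 5 points of its median; allow for as much on a next step of the class; less far the more downhill that next step is. At the more reliable ωB97M-V/def2-TZVP the median reaction energy for the 1,3-dipolar cycloaddition of a nitrile oxide to a thiocarbonyl group would be about -45 kcal/mol in place of -35.0 kcal/mol.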